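`C[C:4]1=[C:2](C(F)(F)F)[C:3](=[O:8])[C:1](=[O:10])[N:5]1C>>C/[C:4]([C:2](C(F)(F)F)=[C:3]=[O:8])=[N:5]\C.[C-:1]#[O+:10]`

`C[C:4]1=[C:2](Br)[C:3](=O)[C:1](=[O:10])[N:5]1C>>C/[C:4]([C:2](Br)=[C:3]=O)=[N:5]\C.[C-:1]#[O+:10]`

As drawn, from left to right, either reaction is a loss of carbon monoxide from a pyrrole-2,3-dione to an imidoylketene.

The trifluoromethyl member and the bromo member share one skeleton: a five-membered ring of N5, C1, C3, C2 and C4, with a methyl group on N5 and a second methyl group on C4. C1 and C3 are adjacent carbonyl carbons. C1 bears O10 and is bonded to N5, and C2 and C4 are joined by the ring's carbon-carbon double bond. In both reactions two bonds break, N5-C1 and C1-C3, and no bond forms between atoms that were apart. C1 leaves the ring with O10 still attached, and C1-O10 becomes the triple bond of carbon monoxide. In the open chain that remains, N5-C4 rises to a double bond, C3-C2 rises to a double bond, and C2-C4 drops to a single bond. The one group that differs stands on C2: a trifluoromethyl group in the trifluoromethyl member, a bromine atom in the bromo member. C2 is neither end of a breaking bond. It is bonded to C3, an end of C1-C3, so the group sits next to an atom that loses a bond. The products are carbon monoxide and an open-chain molecule with an imine at C4 and N5 and a ketene at C2 and C3, the group staying on C2.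

Each structure is optimised at B3LYP-D3(BJ)/def2-SVP, and the harmonic frequencies are computed on it at the same level; the zero of both barriers is the reactant at its lowest located minimum; which barrier is the lower is said only for gaps over 1.0 kcal/mol; the barriers are given at B3LYP-D3(BJ)/def2-SVP, in the gas phase, all of them; 298.15 K and 1 atm, ideal gas, are the conditions of the free energies. In electronic energy the barrier is 48.4 kcal/mol for the trifluoromethyl member and 50.7 kcal/mol for the bromo member: the trifluoromethyl member has the lower barrier, by 2.3 kcal/mol. In free energy one finds a barrier of 43.8 kcal/mol for the trifluoromethyl member and of 45.3 kcal/mol for the bromo member, a gap of 1.5 kcal/mol with the trifluoromethyl member as the lower. From electronic energy to free energy the trifluoromethyl member's barrier moves by -4.6 kcal/mol and the bromo member's by -5.4 kcal/mol: the gap (the bromo member's barrier less the trifluoromethyl member's) goes from +2.3 kcal/mol to +1.5 kcal/mol and so moves by 0.8 kcal/mol. With 202 pairs of 139 reactions of this class counted, the sizes of the moves have these medians: 4.6 kcal/mol for a barrier, 0.3 kcal/mol for a gap; for eight of ten gaps the move is 0.8 kcal/mol or less; 139 of the pairs have a gap that is called in electronic energy: in free energy the order is kept in 133 of these, turned round in none and too close to call in 6; this pair is one of those counted. As for a further pair of this class, take the gap in electronic energy as the estimate of the gap in free energy, usually to within 0.8 kcal/mol; against a gap's 0.3 kcal/mol, a barrier's own median move is 4.6 kcal/mol: twice as much or more; these numbers leave aside how near the harmonic treatment comes to the truth. Here the gap moves by 0.8 kcal/mol, which is within the allowance of 0.8 kcal/mol; the trifluoromethyl member has the lower barrier in electronic energy and in free energy alike: the order holds.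

How often such an estimate holds was counted on some computed cases of the class; for further cases it may hold less often.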